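Take the reaction `C/[C:9](=[CH:7]/[C:6](c1ccc(C#N)cc1)=[O:5])[O:3][CH:1]=O>>C[C:9](/[CH:7]=[C:6](/c1ccc(C#N)cc1)[O:5][CH:1]=O)=[O:3]`: the bond to be made is O5-C1, and the bond to be broken is O3-C1. The step drawn here, read from left to right, is a 1,5-shift of an acyl group between the two oxygens of an enol ester of a 1,3-dicarbonyl compound.

The reactant is a formate ester of an enol. C1 is the formyl carbon: it carries one hydrogen, a doubly bound oxygen that has no label, and a single bond to O3. O3 is the enol oxygen and sits on C9, which also bears a methyl group. C9 is joined by a double bond to C7, a carbon with one hydrogen. C7 is joined by a single bond to C6, the carbonyl carbon of an aryl ketone. C6 is doubly bonded to O5 and bears a phenyl ring with a cyano group in the para position. As drawn, O3 and C6 lie on the same side of the C7-C9 double bond, and the methyl group lies on the other.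

Along the chain from O3 through C9, C7 and C6 to O5, every bond changes. O3-C1 breaks and O5-C1 forms, so the formyl group passes from one oxygen to the other, and C1 keeps its hydrogen and its doubly bound oxygen. C9-O3 rises to a double bond and C7-C9 drops to a single bond. C6-C7 rises to a double bond and O5-C6 drops to a single bond. The product is therefore a methyl ketone at C9, and C6 now bears O5 with the formyl group, the aryl ring and the new double bond to C7, with O5 and C9 on the same side of it.

The geometries come from B3LYP-D3(BJ)/def2-SVP; the barriers, electronic energies in the gas phase, count from the reactant at its lowest located minimum. From M06-2X/def2-TZVP to ωB97M-V/def2-TZVP this step's barrier goes from 13.6 kcal/mol to 11.9 kcal/mol: by -1.7 kcal/mol. Among the 160 steps of its class computed alike the median move is -2.1 kcal/mol; between -2.6 kcal/mol and -1.7 kcal/mol lie eight of ten: this step lies at the upper edge of that span. A next step of this class computed alike: its barrier at M06-2X/def2-TZVP plus the class's median, give or take 0.5 kcal/mol, is what to expect at ωB97M-V/def2-TZVP: it held in eight of ten or more of these steps. On this step itself 13.6 kcal/mol with the median added gives 11.5 kcal/mol, 0.4 kcal/mol from the 11.9 kcal/mol at ωB97M-V/def2-TZVP: within that allowance.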